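`[CH:8]#[N+:3][O-:7].CC(=O)O[C:2]1=[CH:9]CCC1`

Two bonds have to be made: C8-C2 forms and O7-C9 forms. Nothing is broken outright. I start from that and check it against the structures.

The one partner is `[CH:8]#[N+:3][O-:7]`. It is a chain of three heavy atoms: C8 carries a hydrogen and is drawn with a triple bond to N3, N3 carries the formal positive charge, O7 the formal negative one. The other partner is `CC(=O)O[C:2]1=[CH:9]CCC1`. It is a carbocycle of five carbons with one double bond, C2-C9. C2 bears the acetoxy group, C9 bears a hydrogen.

Now the product, `CC(=O)O[C@:2]12CCC[C@H:9]1[O:7][N:3]=[CH:8]2`. C8 is bonded to C2. O7 is bonded to C9. C8-N3 drops to a double bond. C2-C9 drops to a single bond. So a new ring is closed, made of C8, N3, O7, C9 and C2, and it shares the C2-C9 edge with the carbocycle. I count the reacting atoms again: five, and they form a ring of five atoms at the saddle point. Good. I commit to that bookkeeping.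

What is still open? How many stages does the path have? Where on it does the transition state lie? How high is the barrier? And where do the two new bonds stand at each point I look at?

Conventions before any number. For the energies, the level is B3LYP-D3(BJ)/def2-SVP in the gas phase and the energies are given in electronic energy, unless something else is named; a barrier is counted from the complex of the two partners. For the bonds, the bond orders are of Wiberg's kind, in the IAO basis.

The shape of the path is the thing to settle now. The path runs in one stage. That leaves one saddle point to locate.

I walk in from the reactant end and stop on the climb. What I want to see there is the two gaps, carbon to carbon and oxygen to carbon, and the energy. 26% into the stretch of the path in which the bonds change, the electronic energy at B3LYP-D3(BJ)/def2-SVP in the gas phase stands at 19.9 kcal/mol above the complex of the two partners; C8-C2 is 2.27 Å long (bond order 0.25), O7-C9 is 2.36 Å long (0.19).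

Where is the top? In the calculation, the transition state comes at 30% of the stretch of the path in which the bonds change. And judged by how far the bond changes have come, the transition state is early.

Now the height of that top. The path's own level yields a barrier in electronic energy above the complex of the two partners at B3LYP-D3(BJ)/def2-SVP in the gas phase that comes to 20.1 kcal/mol. A single-point energy on the same geometries returns a barrier in electronic energy above the complex of the two partners at ωB97M-V/def2-TZVP//B3LYP-D3(BJ)/def2-SVP in the gas phase that comes to 22.6 kcal/mol.

Next question: when does each new bond pass the midpoint of its change? For the carbon-carbon bond, C8-C2 reaches half of its change at 43% of the stretch of the path in which the bonds change. For the oxygen-carbon bond, O7-C9 reaches half of its change at 52% of that stretch.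

I move on to the product end. The things to look at there are again the two new bonds of the heterocycle, their lengths and bond orders, and where the energy stands against the complex. 97% into the stretch of the path in which the bonds change, the electronic energy at B3LYP-D3(BJ)/def2-SVP in the gas phase stands at 26.1 kcal/mol below the complex of the two partners; C8-C2 is 1.54 Å long (bond order 0.96), O7-C9 is 1.67 Å long (0.82).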